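Notes to self, on this one step. Start at the reactant end of the path, before any bond has started to change. As drawn, the reaction is `Clc1ccc([C:3]([O:9][CH2:2][C:1]#[CH:6])=[CH2:8])cc1>>Clc1ccc([C:3](=[O:9])[CH2:8][CH:6]=[C:1]=[CH2:2])cc1`. As drawn, from left to right, this step is a propargyl Claisen-type [3,3]-sigmatropic rearrangement to an allene.

The reactant, `[CH:6]#[C:1][CH2:2][O:9][C:3](=[CH2:8])c1ccc(Cl)cc1`, is one neutral molecule: an ether with two different carbon arms on O9. One arm is the enol side. O9 sits on C3, and C3 is double-bonded to C8, a terminal methylene. The same C3 also carries the aryl ring, a benzene ring with a chlorine para to C3. The other arm is the propargyl side. O9 sits on the methylene C2, C2 sits on the alkyne carbon C1, and C1 is triply bonded to C6, which carries one hydrogen.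

Now the substituents on the reacting atoms, as drawn. C8 has two hydrogens, C2 has two, C6 has one, and C1 has none. The aryl ring on C3 is the only group beyond hydrogen on any of these atoms. The chlorine stands on that ring, outside the reacting atoms.

Next, the bonds. C8-C6 forms, a new bond between the two ends of the chain. O9-C2 breaks, and the propargyl arm is lost from oxygen. That is one bond formed and one broken. The other four change order. C3-O9 rises to a double bond. C8-C3 drops to a single bond. C2-C1 rises to a double bond. C1-C6 drops from a triple bond to a double bond.

The product is `[CH2:2]=[C:1]=[CH:6][CH2:8][C:3](=[O:9])c1ccc(Cl)cc1`, an aryl ketone. C3 carries O9 as the carbonyl oxygen, along with the aryl ring and C8. C8 is now a methylene between C3 and C6. C6 keeps its one hydrogen and is double-bonded to C1, and C1 is double-bonded to C2, now a terminal methylene. C6, C1 and C2 make up the allene. No hydrogen moves in this step. The three-carbon chain has turned end for end: it was attached through C2 to oxygen, and it is now attached through C6 to carbon.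

At the saddle point the reacting atoms form a ring of six atoms: C8, C3, O9, C2, C1 and C6, in that order around.

Counted from the minimum at the reactant end of the path, the energies are electronic, at B3LYP-D3(BJ)/def2-SVP in the gas phase; how far a bond has come is measured by the share made of its change in Wiberg bond order from end to end of the path. The step has a barrier of 22.0 kcal/mol and a reaction energy of -29.8 kcal/mol. The saddle point has C8-C6 at 2.06 Å (bond order 0.41) and O9-C2 at 1.63 Å (bond order 0.67). 35%: so far, on the mean, the two forming and breaking bonds have come at the saddle point; over 190 steps of the class, computed alike, the median is 38%, and the middle eight tenths run from 35% to 41%: this step lies at the lower edge of that span, within a point of its end. Up to a reaction energy of -24.2 kcal/mol, their median, these steps make up the more downhill half, with saddle points at a median of 37%; the other half at 40%: in this class the bonds have come less far at the saddle points of the more downhill steps; this step is of the more downhill half. The 154 classes computed alike, cut in three by their median reaction energies: in the most downhill third (-108.0 kcal/mol to -35.0 kcal/mol) the classes' saddle points lie at a median of 26%, in the middle third at 39%, in the third at the uphill end (-10.0 kcal/mol to +38.3 kcal/mol) at 51%; this step's class, at -24.2 kcal/mol, is of the middle third; for related steps textbooks know this direction, the more downhill the earlier the saddle point, as the Hammond postulate. On a next step of this step's class allow for 3 points to either side of the class's median: eight of ten or more of its steps lie within that; less far the more downhill that next step is.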